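Groups on the reacting atoms first, as drawn in `CC[N+:3](=[CH2:5])[C-:9](C#N)[C:7](C1OCCO1)=[O:1]>>CC[N:3]1[CH2:5][O:1][C:7](C2OCCO2)=[C:9]1C#N`: N3 carries an ethyl group, C9 a cyano group, and C7 a dioxolane ring, attached through the ring carbon between its two oxygens. As drawn, from left to right, this step is a ring closure of an acyl azomethine ylide to a 4-oxazoline. The reactive part of the reactant is the chain C5, N3, C9, C7, O1. C5 is a methylene end, double-bonded to N3, which holds the formal positive charge. C9 holds the formal negative charge and is singly bonded to N3 and C7. C7 is a carbonyl carbon, double-bonded to O1. The two ends of the chain meet: C5-O1 forms. N3-C5 drops to a single bond, C7-O1 drops to a single bond, and C9-C7 rises to a double bond. The product `CC[N:3]1[CH2:5][O:1][C:7](C2OCCO2)=[C:9]1C#N` has a new five-membered ring. C5 now bears N3 and O1, each by a single bond. N3 and C9 carry no formal charge. C7 bears O1 and the dioxolane ring, and C9 bears N3 and the cyano group, on the two ends of the new ring double bond.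

Barriers from the reactant at its lowest located minimum, in electronic energy, in the gas phase, on geometries optimised at B3LYP-D3(BJ)/def2-SVP. The barrier of this step: 9.3 kcal/mol at B3LYP-D3(BJ)/def2-SVP; 7.5 kcal/mol at ωB97M-V/def2-TZVP; the move, -1.8 kcal/mol. In its class the 55 steps computed alike have a median move of -2.0 kcal/mol; the middle eight tenths reach from -2.6 kcal/mol to -0.7 kcal/mol: this step lies inside that span. For a next step computed alike expect the barrier at ωB97M-V/def2-TZVP within 1.3 kcal/mol of its barrier at B3LYP-D3(BJ)/def2-SVP plus the class's median: in eight of ten cases or more a counted step stayed within the allowance. Taken as it is, this step's barrier at B3LYP-D3(BJ)/def2-SVP misses the one at ωB97M-V/def2-TZVP by 1.8 kcal/mol; the median puts the sum at 7.3 kcal/mol, a distance of 0.2 kcal/mol: within the allowance. None of the 55 steps counted is this step.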